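`[CH:9]#[N+:4][CH2-:1].NC(=O)[CH:5]=[CH2:7]>>NC(=O)[C@H:5]1[CH2:1][N:4]=[CH:9][CH2:7]1`

`CC[C:9]#[N+:4][CH2-:1].NC(=O)[CH:5]=[CH2:7]>>CC[C:9]1=[N:4][CH2:1][C@H:5](C(N)=O)[CH2:7]1`

Taken from left to right as drawn, each of the two reactions is a 1,3-dipolar cycloaddition of a nitrile ylide to an alkene.

Same in both: the alkene partner, with its C7-C5 double bond and a primary amide group on C5, and the ylide chain of C9, N4 and C1, with the positive formal charge on N4 and the negative one on the methylene end C1. So the left-hand side of the hydrogen member and of the ethyl member is two separate molecules. The right-hand side of each is one neutral molecule with a five-membered ring. Ring walk, for later use: C5 to C1, C1 to N4, N4 to C9, C9 to C7, C7 to C5. New on the right in both members: C9-C7 and C1-C5, two bonds that the left-hand side lacks. C7-C5 drops to a single bond. The carbon-nitrogen triple bond of the ylide is a double bond on the right-hand side, and both formal charges are gone. The one group changed is on C9: a hydrogen atom in the hydrogen member, an ethyl group in the ethyl member. On the left-hand side it stands on the triple-bonded end of the ylide chain. On the right-hand side it stands on the ring carbon with the double bond to nitrogen, at the new bond C9-C7. So on both sides the group is directly on an atom whose bonds change.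

The level B3LYP-D3(BJ)/def2-SVP and the gas phase are common to the four reaction energies; lower means more negative or less positive, and a lower member is named only where the two differ by more than 1.0 kcal/mol; a reaction energy is, for both members, the difference between the separate, relaxed molecules of the two sides, left-hand side subtracted from right-hand side; the four numbers rest on the structures optimised at B3LYP-D3(BJ)/def2-SVP, on which the harmonic frequencies are computed at the same level; zero-point correction means adding, for each molecule, the energy that its harmonic vibrations keep at absolute zero.

The reaction energies in electronic energy are -70.6 kcal/mol (the hydrogen member) and -72.5 kcal/mol (the ethyl member); the difference comes to 1.9 kcal/mol, and the lower value belongs to the ethyl member.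

The hydrogen member's reaction energy in the zero-point-corrected energy amounts to -64.2 kcal/mol, the ethyl member's to -66.7 kcal/mol; the ethyl member's reaction energy is the lower of the two, by 2.5 kcal/mol.

Subtracting the hydrogen member's reaction energy from the ethyl member's gives the energy of a formal exchange: the ethyl member's reaction forwards, the hydrogen member's backwards.

As the kind of energy changes, the hydrogen member's reaction energy shifts by +6.4 kcal/mol, the ethyl member's by +5.8 kcal/mol; the difference reads -1.9 kcal/mol in electronic energy and -2.5 kcal/mol in the zero-point-corrected energy and so changes by 0.6 kcal/mol.

The count for this class covers 328 pairs built from 315 reactions: by size, reaction energies shift by 6.1 kcal/mol in the median and differences change by 0.2 kcal/mol; eight in ten differences change by no more than 0.4 kcal/mol; a lower member can be named in electronic energy in 225 pairs: in the zero-point-corrected energy the same member is lower in 219, the other in none, and the call is too close in 6; this pair is one of the pairs counted for the class.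

For a pair of the class that was not counted, the difference in electronic energy is kept as the estimate in the zero-point-corrected energy, with 0.4 kcal/mol either way covering eight cases out of ten; the lower member stays the lower in 219 of 225 pairs that can be ranked; one reaction energy alone shifts by 6.1 kcal/mol in the median, at least double the 0.2 kcal/mol of a difference; the accuracy of the harmonic treatment is not what these counts test.

This pair: a change of 0.6 kcal/mol in the difference, outside the 0.4 kcal/mol that covers eight pairs in ten; the ethyl member stays the lower member, in electronic energy and in the zero-point-corrected energy.

How often such an estimate holds was counted on some computed cases of the class; for further cases it may hold less often.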